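Notes to self on this step: `CCC[C:2]1=[C:7](C(F)(F)F)[CH2:6][C:4](=[O:3])[CH2:9]1>>CCC[C:2]([C:7](C(F)(F)F)=[CH2:6])=[CH2:9].[C-:4]#[O+:3]`.

On seeing these structures the forecaster thought at once of the carbonyl carbon C4, which would have to let go of C6 and C9 in the same move.

Reading the drawing first: the ring has five atoms, and C4 carries the oxygen O3 and sits between the methylene carbons C6 and C9. C6 is bound to C7, C9 is bound to C2, and the ring double bond joins C2 and C7. C2 bears the propyl group and C7 bears the trifluoromethyl group. On the right stand the open diene, with C6 and C9 as its methylene ends, and carbon monoxide. C6-C4 and C9-C4 break, C6-C7 and C2-C9 rise to double bonds, and C7-C2 drops to a single bond.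

As drawn, from left to right, this step is a cheletropic loss of carbon monoxide from a cyclic ketone to a diene.

The forecaster reasoned that the cost would come from lengthening two strong single bonds, and that the new pi bonds and the carbon-oxygen triple bond would repay it only after that stretching. The propyl group on C2 was thought to be a weak donor that would mildly help its end. The trifluoromethyl group on C7 was thought to be a strong withdrawer that would slightly disfavour the diene forming on its side. The forecaster concluded that these effects would roughly cancel, and that the barrier should lie close to that of the unsubstituted ring. It expected a slight nudge down from the substitution pattern of the product diene. The forecaster reasoned that the step would be endothermic in electronic energy, so the transition state should be central. The forecaster argued that electron withdrawal would disfavour charge building up on the trifluoromethyl side, so C6-C4 should be stretched slightly less than C9-C4.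

Energies now, starting with the two ends of the step. What follows is electronic energy at ωB97M-V/def2-TZVP on geometries from B3LYP-D3(BJ)/def2-SVP in the gas phase wherever nothing else is named, with each barrier counted from the reactant at its lowest located minimum. Between those ends lies a reaction energy in electronic energy between the separate, relaxed molecules of the two sides at ωB97M-V/def2-TZVP//B3LYP-D3(BJ)/def2-SVP in the gas phase that comes to 27.3 kcal/mol. The climb to the saddle point is the main question. In the calculation, with the saddle point and the minima on both sides kept as optimised at B3LYP-D3(BJ)/def2-SVP, the barrier in electronic energy above the reactant at its lowest located minimum in the gas phase comes to 54.7 kcal/mol at B3LYP-D3(BJ)/def2-SVP, 51.5 kcal/mol at B3LYP-D3(BJ)/def2-TZVP, 54.0 kcal/mol at M06-2X/6-311+G(d,p), 58.7 kcal/mol at PBE0-D3(BJ)/def2-TZVP and 56.7 kcal/mol at ωB97M-V/def2-TZVP. The blind forecast of 49.0 kcal/mol for the barrier in electronic energy above the reactant at its lowest located minimum at ωB97M-V/def2-TZVP//B3LYP-D3(BJ)/def2-SVP in the gas phase was 7.7 kcal/mol too low.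

Now a surrounding continuum. Going from the gas phase to the SMD (solvation model based on density) continuum model of toluene at B3LYP-D3(BJ)/def2-SVP, in electronic energy, raises the barrier, counted from the reactant at its lowest located minimum, by 3.5 kcal/mol. Going from the gas phase to the SMD (solvation model based on density) continuum model of acetonitrile at B3LYP-D3(BJ)/def2-SVP, in electronic energy, raises the barrier, counted from the reactant at its lowest located minimum, by 4.6 kcal/mol.

On to the geometry. The calculation locates a saddle point with a single imaginary frequency of 482i cm-1. C6-C4 makes up 54% of the stretching of the two breaking bonds in the imaginary mode, and C9-C4 makes up 46% of the stretching of the two breaking bonds in the imaginary mode. The intact ring has a C6-C4 distance of 1.53 Å at the reactant end of the path and a C9-C4 distance of 1.53 Å. On the trifluoromethyl side the saddle point has a C6-C4 distance of 2.10 Å at the transition state. The forecast of 2.14 Å for C6-C4 was 0.04 Å too long, which counts as a hit. On the propyl side the saddle point has a C9-C4 distance of 2.16 Å. The forecast of 2.20 Å for C9-C4 was 0.04 Å too long, which counts as a hit. C6-C4 at the transition state, 2.10 Å, is shorter than C9-C4, 2.16 Å.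

Next, the electrons. By bond order is meant the Wiberg bond order in the IAO basis, by charge the IAO charge, at B3LYP-D3(BJ)/def2-SVP. The two breaking bonds appear as C6-C4 with a bond order of 0.42 at the transition state and C9-C4 with a bond order of 0.38. The rest of the ring has C6-C7 with a bond order of 1.40, C2-C9 with a bond order of 1.43 and C7-C2 with a bond order of 1.34. The departing carbonyl unit has C4-O3 with a bond order of 2.28. For its carbon, set C4 with a charge of 0.39 e at the reactant end of the path beside C4 with a charge of 0.22 e at the transition state.

How far have the breaking bonds come? C6-C4 stands at 57% of its change in bond order, and C9-C4 stands at 61% of its change in bond order. At the transition state, C9-C4 and C6-C4 are about equally far along. Along the path the bonds change in one stage. On average the two breaking bonds stand at 59% of their change in bond order at the transition state. The blind forecast that the transition state would be central holds: this is a central transition state.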